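`C/[CH:7]=[CH:9]/OC(F)(F)F.CC(C)[C:6](=[O:4])[O:1][OH:8]`

What happens to the barrier of this oxygen transfer when the methyl group on C9 of the alkene is swapped for a trifluoromethoxy group?

Let's begin with what is drawn: `C/[CH:7]=[CH:9]/OC(F)(F)F.CC(C)[C:6](=[O:4])[O:1][OH:8]>>C[C@@H:7]1[C@@H:9](OC(F)(F)F)[O:8]1.CC(C)[C:6]([OH:4])=[O:1]`. In the trifluoromethoxy member, C9 carries the trifluoromethoxy group through its oxygen, and C7 carries a methyl group. In the methyl member, `C/[CH:7]=[CH:9]/C`, C9 carries a methyl group in that place. The varied group therefore sits directly on C9, an atom that gains a bond, and next to C7, which gains one too. The peracid `CC(C)[C:6](=[O:4])[O:1][OH:8]` is the same in both members: C7-O8 and C9-O8 form, O8-O1 and O8-H8 break, and H8-O4 forms.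

From the structures one would expect the peracid to hand O8 to the double bond as an electrophilic oxygen. The forecaster reasoned that anything pulling electron density from C7 and C9 would raise the barrier. It thought that the two alkyl groups of the methyl member would donate and give a decent nucleophile. The forecaster argued that an ordinary alkoxy group would be a strong donor, but that the three fluorines would pull the oxygen lone pairs away from the double bond. It judged that the inductive pull would outweigh the weak donation. The forecaster concluded that the methyl member would have the lower barrier. It guessed a size for the gap too.

Here the level is ωB97M-V/def2-TZVP//B3LYP-D3(BJ)/def2-SVP in the gas phase, energies are told in electronic energy and a barrier is measured from the separated molecules, save where something else is named. On the order of the two barriers, the blind forecast that the methyl member would have the lower barrier holds: the barrier in electronic energy above the separated molecules at ωB97M-V/def2-TZVP//B3LYP-D3(BJ)/def2-SVP in the gas phase for the trifluoromethoxy member, 24.5 kcal/mol, is higher than that for the methyl member, 21.5 kcal/mol. The blind forecast of 2.5 kcal/mol for the gap by which the methyl member would lie below the other, both barriers taken in electronic energy above the separated molecules at ωB97M-V/def2-TZVP//B3LYP-D3(BJ)/def2-SVP in the gas phase, came out 0.5 kcal/mol too small, which counts as a hit. Going from the methyl member to the trifluoromethoxy member, the barrier in electronic energy above the separated molecules at ωB97M-V/def2-TZVP//B3LYP-D3(BJ)/def2-SVP in the gas phase of the trifluoromethoxy member lies 3.0 kcal/mol above that of the methyl member.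

Now you can open up the two transition states, with one note on the yardstick: the bond orders are of Wiberg's kind, in the IAO basis, at B3LYP-D3(BJ)/def2-SVP. The transition state is early in both members.

The group stands on C9. The bonds to ask about next are C9-O8 and its partner C7-O8. At the transition state of the trifluoromethoxy member, C7-O8 and C9-O8 are about equally far along, and C7-O8 and C9-O8 are about equally far along at the transition state of the methyl member. Now set C9-O8 against the bond that H8 leaves: at the transition state of the trifluoromethoxy member, C9-O8 is further along than O8-H8, and at the transition state of the methyl member, O8-H8 is less advanced than C9-O8.

Then comes O8-O1, the bond that breaks in the peracid. At the transition state of the trifluoromethoxy member, O8-H8 is less advanced than O8-O1, and at the transition state of the methyl member, O8-H8 is less advanced than O8-O1. Around H8 itself, H8-O4 and O8-H8 are about equally far along at the transition state of the trifluoromethoxy member.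

Putting the two members side by side, the two members are about the same in the mean share of their change in bond order that the several forming and breaking bonds have made, the share of its change in bond order that C7-O8 has made, the share of its change in bond order that C9-O8 has made, the share of its change in bond order that H8-O4 has made, the share of its change in bond order that O8-H8 has made, the share of its change in bond order that O8-O1 has made and the synchronicity, all at the transition state.

Where does the step end? The reaction energy in electronic energy between the separate, relaxed molecules of the two sides at ωB97M-V/def2-TZVP//B3LYP-D3(BJ)/def2-SVP in the gas phase for the methyl member, -51.8 kcal/mol, is higher than that for the trifluoromethoxy member, -53.5 kcal/mol.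

Finally, the method used for the geometries gives its own pair of barriers: the barrier in electronic energy above the separated molecules at B3LYP-D3(BJ)/def2-SVP in the gas phase for the methyl member, 10.2 kcal/mol, is lower than that for the trifluoromethoxy member, 12.1 kcal/mol.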